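I read this scheme the way I read any other, group by group. On the left stand two molecules. In `CO[B:6](OC)[CH2:8][C:3]#[CH:5]` the boron B6 carries two methoxy groups and the methylene carbon C8, and C8 sits next to the triple bond C5-C3, whose far end C5 bears a hydrogen. In `COC[CH:1]=[O:4]` the carbonyl carbon C1 carries a hydrogen and a methoxymethyl group, and O4 is the carbonyl oxygen. On the right stands `COC[C@@H:1]([CH:5]=[C:3]=[CH2:8])[O:4][B:6](OC)OC`: C1 now holds C5, O4 sits on boron, and boron has three oxygens and no carbon. So C5-C1 forms, B6-O4 forms and C8-B6 breaks. O4-C1 drops to a single bond, C3-C8 rises to a double bond, and C5-C3 is drawn triple on the left and double on the right.

The step drawn here, read from left to right, is a propargylboration of an aldehyde, in which the far end of the triple bond takes the carbonyl carbon over a ring of six.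

Anyone planning this addition has two questions. How high is the saddle point above the starting materials? And how much does that height depend on the level used? The saddle point and the minima on both sides were optimised at B3LYP-D3(BJ)/def2-SVP, and every other level here is a single point on those geometries.

Energies are given in electronic energy at B3LYP-D3(BJ)/def2-SVP in the gas phase, unless something else is named, and a barrier is counted from the separated molecules. Starting with the geometry's own level, the calculation gives a barrier in electronic energy above the separated molecules at B3LYP-D3(BJ)/def2-SVP in the gas phase that comes to 0.2 kcal/mol. There is a second place to count from, the complex of the two partners. How high is the saddle point from there? The optimised structures give a barrier in electronic energy above the complex of the two partners at B3LYP-D3(BJ)/def2-SVP in the gas phase that comes to 8.6 kcal/mol. Counted from the complex of the two partners the barrier in electronic energy at B3LYP-D3(BJ)/def2-SVP in the gas phase is 8.4 kcal/mol higher than counted from the separated molecules. One caution: in a basis of this size each partner borrows the other's basis functions once the two are close, which lowers the complex and the transition state by a few kcal/mol against the separated molecules (basis-set superposition). And the step as a whole? It comes with a -51.0 kcal/mol reaction energy in electronic energy between the separate, relaxed molecules of the two sides at B3LYP-D3(BJ)/def2-SVP in the gas phase.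

Now the single points, one level at a time. What happens to these numbers with another basis set on the same functional? A single point on the same geometries gives a barrier in electronic energy above the separated molecules at B3LYP-D3(BJ)/6-31G(d)//B3LYP-D3(BJ)/def2-SVP in the gas phase that comes to 0.4 kcal/mol. Counted from the complex, the result is a barrier in electronic energy above the complex of the two partners at B3LYP-D3(BJ)/6-31G(d)//B3LYP-D3(BJ)/def2-SVP in the gas phase that comes to 8.5 kcal/mol. The step as a whole comes with a -51.0 kcal/mol reaction energy in electronic energy between the separate, relaxed molecules of the two sides at B3LYP-D3(BJ)/6-31G(d)//B3LYP-D3(BJ)/def2-SVP in the gas phase. Set against B3LYP-D3(BJ)/def2-SVP, B3LYP-D3(BJ)/6-31G(d)//B3LYP-D3(BJ)/def2-SVP moves the barrier, counted from the separated molecules, by 0.2 kcal/mol, which counts as about the same, both in electronic energy in the gas phase.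

The last level changes both the functional and the basis set. What does a single point there make of the same saddle point? It gives a barrier in electronic energy above the separated molecules at M06-2X/6-311+G(d,p)//B3LYP-D3(BJ)/def2-SVP in the gas phase that comes to 4.0 kcal/mol. For the step as a whole, the same single points give a -47.5 kcal/mol reaction energy in electronic energy between the separate, relaxed molecules of the two sides at M06-2X/6-311+G(d,p)//B3LYP-D3(BJ)/def2-SVP in the gas phase. Set against B3LYP-D3(BJ)/def2-SVP, M06-2X/6-311+G(d,p)//B3LYP-D3(BJ)/def2-SVP raises the barrier, counted from the separated molecules, by 3.8 kcal/mol, both in electronic energy in the gas phase.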